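`C[C:1](=[O:9])[O:8][CH2:2][CH:7]1CCCC1`

Six atoms form the ring in which everything happens here: H7, C7, C2, O8, C1 and O9. The starting ester is `C[C:1](=[O:9])[O:8][CH2:2][CH:7]1CCCC1`, an acetate whose oxygen O8 is tied to the methylene carbon C2, and C2 in turn hangs on C7, the ring carbon of a cyclopentane that carries H7. The carbonyl oxygen O9 sits at the other end of the ester group. For the ester to fall apart into `C[C:1](=[O:8])[OH:9]` and `[CH2:2]=[C:7]1CCCC1`, O9 has to pick up H7. In bond terms, H7-O9 forms, while H7-C7 breaks and C2-O8 breaks. C7-C2 rises to a double bond, which gives the methylene group outside the five-membered carbon ring of the alkene. In the acid part, O8-C1 rises to a double bond and C1-O9 drops to a single bond, so the two oxygens swap their roles. At the transition state the reacting atoms close into that ring of six.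

How high is the climb to this saddle point? And from where is it counted, and with which method? A convention comes before any figure: barriers are counted from the reactant at its lowest located minimum; unless something else is named they are given in electronic energy, in the gas phase, at ωB97M-V/def2-TZVP//B3LYP-D3(BJ)/def2-SVP. With only one molecule going in, the calculation finds a barrier in electronic energy above the reactant at its lowest located minimum at ωB97M-V/def2-TZVP//B3LYP-D3(BJ)/def2-SVP in the gas phase that comes to 53.0 kcal/mol.

What if the count starts at the minimum where the path itself ends on the reactant side? From that starting point the result is a barrier in electronic energy above the minimum at the reactant end of the path at ωB97M-V/def2-TZVP//B3LYP-D3(BJ)/def2-SVP in the gas phase that comes to 53.0 kcal/mol.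

Next comes the method. How does the figure move when the geometries are kept and only the energy is redone? Side by side, keeping the structures of the saddle point and of the minima on both sides as B3LYP-D3(BJ)/def2-SVP gave them, the barrier in electronic energy above the reactant at its lowest located minimum in the gas phase is 48.2 kcal/mol at B3LYP-D3(BJ)/def2-SVP, 50.4 kcal/mol at B3LYP-D3(BJ)/6-31G(d), 55.4 kcal/mol at M06-2X/6-311+G(d,p) and 53.0 kcal/mol at ωB97M-V/def2-TZVP. For one of the alternatives, set against B3LYP-D3(BJ)/def2-SVP, B3LYP-D3(BJ)/6-31G(d)//B3LYP-D3(BJ)/def2-SVP raises the barrier, counted from the reactant at its lowest located minimum, by 2.2 kcal/mol, both in electronic energy in the gas phase. For another, set against B3LYP-D3(BJ)/def2-SVP, M06-2X/6-311+G(d,p)//B3LYP-D3(BJ)/def2-SVP raises the barrier, counted from the reactant at its lowest located minimum, by 7.2 kcal/mol, both in electronic energy in the gas phase.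

What does a surrounding solvent model do to the climb? On the polar side, going from the gas phase to the SMD (solvation model based on density) continuum model of acetonitrile at B3LYP-D3(BJ)/def2-SVP, in electronic energy, moves the barrier, counted from the reactant at its lowest located minimum, by 0.3 kcal/mol, which counts as about the same. On the other side, going from the gas phase to the SMD (solvation model based on density) continuum model of toluene at B3LYP-D3(BJ)/def2-SVP, in electronic energy, moves the barrier, counted from the reactant at its lowest located minimum, by 0.3 kcal/mol, which counts as about the same.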